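Step to keep for later, drawn as `CC[N:2]=[N+:1]=[N-:3].c1coc(C[C:8]#[CH:7])n1>>CC[n:2]1[n:1][n:3][c:8](Cc2ncco2)[cH:7]1`. Left side first. An ethyl group sits on N2, the outer nitrogen of the chain N2, N1, N3; N1 in the middle carries the formal plus charge and N3 at the far end carries the formal minus charge. The alkyne has a hydrogen on its terminal carbon C7 and a methylene on C8. That methylene links C8 to an oxazole ring, at the ring carbon between oxygen and nitrogen, so the oxazole stands one carbon away from the reacting atoms. Right side: N2 is bonded to C7 and N3 is bonded to C8. Two bonds form, N2-C7 and N3-C8, and that closes a new ring of five atoms as drawn: N2, N1, N3, C8, C7. The ethyl group stays on N2, the methylene stays on C8, and C7, still with its hydrogen, stands between them in the ring.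

The step drawn here, read from left to right, is a 1,3-dipolar cycloaddition of an azide to an alkyne.

At the saddle point the reacting atoms form a ring of five atoms. The saddle point and the minima on both sides were optimised at B3LYP-D3(BJ)/def2-SVP in the gas phase, and every other level here is a single point on those geometries. Open questions for these notes: how high is the barrier at the level of the geometry, how high is it at each other level, and how far apart do those numbers lie? And what reaction energy goes with each one?

Here the level is B3LYP-D3(BJ)/def2-SVP in the gas phase, energies are told in electronic energy and a barrier is measured from the separated molecules, save where something else is named. The reference number for this step is a barrier of 13.4 kcal/mol above the separated molecules, in electronic energy at B3LYP-D3(BJ)/def2-SVP in the gas phase. For the step as a whole, the calculation gives a reaction energy of -78.5 kcal/mol between the separate, relaxed molecules of the two sides, in electronic energy at B3LYP-D3(BJ)/def2-SVP in the gas phase.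

Now the single points, one basis set and then the other. Take M06-2X/6-31G(d) on those same geometries. Here the saddle point comes out with a barrier of 17.1 kcal/mol above the separated molecules, in electronic energy at M06-2X/6-31G(d)//B3LYP-D3(BJ)/def2-SVP in the gas phase. Paired with it is a reaction energy of -83.4 kcal/mol between the separate, relaxed molecules of the two sides, in electronic energy at M06-2X/6-31G(d)//B3LYP-D3(BJ)/def2-SVP in the gas phase. Set against the reference number, going from B3LYP-D3(BJ)/def2-SVP to M06-2X/6-31G(d)//B3LYP-D3(BJ)/def2-SVP, in electronic energy in the gas phase, raises the barrier, counted from the separated molecules, by 3.7 kcal/mol.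

Next is M06-2X/6-311+G(d,p), a different basis set on the same functional. What does this level make of the saddle point? The answer is a barrier of 18.9 kcal/mol above the separated molecules, in electronic energy at M06-2X/6-311+G(d,p)//B3LYP-D3(BJ)/def2-SVP in the gas phase. On the reaction side stands a reaction energy of -77.5 kcal/mol between the separate, relaxed molecules of the two sides, in electronic energy at M06-2X/6-311+G(d,p)//B3LYP-D3(BJ)/def2-SVP in the gas phase. Note the shift too: going from B3LYP-D3(BJ)/def2-SVP to M06-2X/6-311+G(d,p)//B3LYP-D3(BJ)/def2-SVP, in electronic energy in the gas phase, raises the barrier, counted from the separated molecules, by 5.5 kcal/mol.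

Then a different functional with that basis set: ωB97X-D/6-311+G(d,p). For the saddle point I write down a barrier of 18.9 kcal/mol above the separated molecules, in electronic energy at ωB97X-D/6-311+G(d,p)//B3LYP-D3(BJ)/def2-SVP in the gas phase. For the two sides of the arrow I write down a reaction energy of -79.1 kcal/mol between the separate, relaxed molecules of the two sides, in electronic energy at ωB97X-D/6-311+G(d,p)//B3LYP-D3(BJ)/def2-SVP in the gas phase. And for the shift, going from B3LYP-D3(BJ)/def2-SVP to ωB97X-D/6-311+G(d,p)//B3LYP-D3(BJ)/def2-SVP, in electronic energy in the gas phase, raises the barrier, counted from the separated molecules, by 5.5 kcal/mol.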